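The step as drawn: `n1c(-c2cc(OC)ccc2)cc(c2[n:6]cccc21)-c1ccccc1.C[CH2:9][Br:2]>>c1ccc(-c2c3c(nc(c2)-c2cc(ccc2)OC)ccc[n+:6]3[CH2:9]C)cc1.[Br-:2]`. On the left, N6 is a ring nitrogen with nothing attached but its two ring neighbours. One neighbour is a ring carbon carrying only hydrogen; the other is a ring-fusion carbon, and the carbon next to that one bears the phenyl group. The second ring nitrogen sits in the other ring, beside the carbon that holds the methoxyphenyl group. In the bromoethane, C9 carries Br2, a methyl group and two hydrogens. On the right, N6 bears the ethyl group and a formal positive charge, and bromide stands alone as an anion. The drawing shows a halide displacement at carbon by the ring nitrogen of a pyridine-type heteroarene. Reading the two sides against each other, N6-C9 forms and C9-Br2 breaks.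

How high is the barrier of this step? What happens to that figure when the kind of energy changes, and what happens when the zero of the count moves?

A word on the figures: numbers mean gas-phase electronic energy, counted from the separated molecules, where nothing else is named. Both geometries and energies were produced by OrbMol v2, which is a neural network potential. The calculation gives the step a 30.2 kcal/mol barrier, in electronic energy, above the separated molecules. The path started from one initial conformer.

Now swap the kind of energy. On the scale of free energy (298 K, 1 atm, low modes treated after Grimme), the barrier from the separated molecules lies 13.4 kcal/mol higher than in electronic energy. In that treatment each vibration's entropy is placed between that of a harmonic oscillator and that of a free rotor, the softer the vibration the closer to the rotor, while zero-point energy and enthalpy stay harmonic. The free-energy figure for the step comes to a 43.6 kcal/mol barrier, in free energy, above the separate molecules.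

What about the zero, with two partners in the reaction? From the complex of the two partners the electronic barrier is 6.4 kcal/mol higher than from the separate molecules. The electronic figure on that count is a 36.6 kcal/mol barrier, in electronic energy, above the complex of both partners. For the same saddle point, the free-energy figure on that count is a 37.3 kcal/mol barrier, in free energy, above the complex of the two partners. The potential approximates ωB97M-V/def2-TZVPD.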